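Seeing `C1CC1[C:6]#[N+:8][O-:2].CCOC(=O)[C:9]#[CH:5]>>CCOC(=O)[c:9]1[o:2][n:8][c:6](C2CC2)[cH:5]1`, the forecaster thought of the ester group on C9 as the feature that would polarize the triple bond. The step drawn here, read from left to right, is a 1,3-dipolar cycloaddition of a nitrile oxide to an alkyne. Partner A is `[O-:2][N+:8]#[C:6]C1CC1`, which bears O2, C6 and N8, and partner B is `[CH:5]#[C:9]C(=O)OCC`, which bears C5 and C9. In partner A, N8 stands between C6 and O2, with the formal positive charge on N8 and the formal negative charge on O2. C6 carries the cyclopropyl group, C9 carries the ester group, and C5 is the terminal alkyne carbon with its hydrogen. Two bonds form, C6-C5 and O2-C9, and a ring of five atoms closes in `CCOC(=O)[c:9]1[cH:5][c:6](C2CC2)[n:8][o:2]1`, with the ester group on the carbon next to O2. The cyclopropyl group and the ester group pass unchanged into the product, and C6-N8, C5-C9 and N8-O2 all end up as bonds of the new ring.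

The forecaster judged that the cyclopropyl group would neither block nor greatly perturb the approach of the partners. It mistook C5 for the nucleophilic end of the triple bond and C9 for the electrophilic end, though the ester group makes C5 the electrophilic one. The forecaster also mistook C6 for the nucleophilic terminus of partner A and O2 for its electrophilic terminus, when in a nitrile oxide the oxygen is the nucleophilic end and the carbon the electrophilic one. It wrongly concluded that the pairing of C6 with C5 and of O2 with C9 would suit this supposed polarization, though that pairing joins ends of like polarity. From that pairing the forecaster inferred an asynchronous transition state, with C6-C5 forming ahead of O2-C9. The carbon-oxygen distance was expected to be the longer of the two because oxygen bonding should lag. The forecaster reasoned that this bond should be intrinsically short in the product, which would make its relative extension at the transition state larger. For the barrier, the forecaster argued that the ester group should lower the empty orbital of the alkyne and that the cyclopropyl group should raise the filled orbital of the dipole. Both effects should ease the barrier, and zero-point and thermal corrections should lower it further. The forecaster assumed that the loss of entropy would stay out of an enthalpy barrier. It reasoned that two sigma bonds would be gained at the expense of two pi bonds. The forecaster concluded that the transition state should come early along the path, with both forming bonds still long.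

The geometry of the meeting point of the two partners is the next question. The optimised saddle point has a single imaginary frequency of 417i cm-1. The path runs in one stage. One forming bond appears in this structure with a C6-C5 distance of 2.15 Å at the transition state. The forecast of 2.20 Å for C6-C5 is 0.05 Å longer than the calculated value and counts as a hit. The second forming bond appears with an O2-C9 distance of 2.43 Å. The forecast of 2.50 Å for O2-C9 is 0.07 Å longer than the calculated value and counts as a hit. The finished ring has a C6-C5 distance of 1.43 Å at the product end of the path and an O2-C9 distance of 1.34 Å.

How far the bonds have come at the saddle point is a question of bond orders. The bond orders are of Wiberg's kind, in the IAO basis and the charges are IAO charges, at B3LYP-D3(BJ)/def2-SVP. The two new bonds show a C6-C5 bond order of 0.29 at the transition state and an O2-C9 bond order of 0.16. The bonds present from the start show an N8-O2 bond order of 1.44, a C6-N8 bond order of 2.09 and a C5-C9 bond order of 2.57. C6-C5 stands at 23% of its change in bond order, and O2-C9 stands at 14% of its change in bond order. The two forming bonds have made 18% of their change in bond order on average. The blind forecast that the transition state would be early holds: the saddle point is early. Charge passes between the partners at this point: partner A has given up 0.06 e of charge at the transition state, and partner B has taken up 0.06 e of charge at the transition state.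

Energy is the remaining question. Unless the sentence names something else, read every energy as enthalpy at M06-2X/def2-TZVP on geometries from B3LYP-D3(BJ)/def2-SVP in the gas phase and every barrier as measured from the separated molecules. For the whole step, the calculation arrives at a -80.1 kcal/mol reaction energy at M06-2X/def2-TZVP//B3LYP-D3(BJ)/def2-SVP in the gas phase, in enthalpy, between the separate, relaxed molecules of the two sides. Two continuum media enter next. Going from the gas phase to the SMD (solvation model based on density) continuum model of acetonitrile at B3LYP-D3(BJ)/def2-SVP, in electronic energy, moves the barrier, counted from the separated molecules, by 0.6 kcal/mol: the two values count as about the same. Going from the gas phase to the SMD (solvation model based on density) continuum model of toluene at B3LYP-D3(BJ)/def2-SVP, in electronic energy, moves the barrier, counted from the separated molecules, by 0.9 kcal/mol: the two values count as about the same. The height of the climb itself comes last. Level after level on the same structures (the saddle point and the minima on both sides, from B3LYP-D3(BJ)/def2-SVP), the barrier in enthalpy above the separated molecules in the gas phase reads 7.3 kcal/mol at B3LYP-D3(BJ)/def2-SVP, 13.2 kcal/mol at M06-2X/6-311+G(d,p), 11.1 kcal/mol at M06-2X/6-31G(d), 7.2 kcal/mol at PBE0-D3(BJ)/def2-SVP and 14.7 kcal/mol at M06-2X/def2-TZVP. The blind forecast of 12.0 kcal/mol for the barrier in enthalpy above the separated molecules at M06-2X/def2-TZVP//B3LYP-D3(BJ)/def2-SVP in the gas phase lies 2.7 kcal/mol under the calculated value.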